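Student: How high is the barrier for closing `C=C/C=C/COC/C=C/F` to `F[C@@H]1CC=C[C@@H]2COC[C@@H]12`, and what does the transition state look like?

Tutor: Let me begin with somebody who saw only the drawn structures and was asked the same thing. The forecaster thought at once of an intramolecular cycloaddition of the diene and the fluorinated alkene. Here is the labelled reaction, so that we can speak about the same atoms: `F/[CH:7]=[CH:3]/COC/[CH:6]=[CH:4]/[CH:2]=[CH2:1]>>F[C@@H:7]1[CH2:1][CH:2]=[CH:4][C@@H:6]2COC[C@H:3]21`. The diene runs from C1 over C2 and C4 to C6. The alkene is C3 and C7, and C7 bears the fluorine. A chain of a methylene, the ether oxygen and another methylene links C6 to C3. C1-C7 forms and C6-C3 forms, so a six-membered carbon ring is made next to a five-membered ring that holds the oxygen.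

On the barrier, the forecaster reasoned that a lone fluorine would do next to nothing to help the alkene along. It reasoned that the diene carries no helping group either. The tether was expected to keep the partners near each other, but the forecaster thought that it would also force an approach away from the ideal one. The barrier should therefore be that of a plain thermal ring closure of this kind.

On the two new bonds, the forecaster expected unequal lengths. It reasoned that the tether would pull C6 and C3 close, so that this contact should be the shorter one. It thought that the carbon with the fluorine would hang back, and that the fluorine lone pairs would push against the incoming diene end, so that C1-C7 should be the longer one. With bond making of a middling degree, the forecaster pictured the transition state in the middle of the path.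

Now to the calculation, geometry first. The optimised saddle point has the trans shape and a single imaginary frequency of 497i cm-1. At the fluorinated end it shows a C1-C7 distance of 2.31 Å at the transition state. On this length, the forecast of 2.38 Å for C1-C7 is 0.07 Å longer than the calculated value and counts as a hit. At the tethered end the same structure has a C6-C3 distance of 2.19 Å. The forecast of 2.15 Å for C6-C3 is 0.04 Å shorter than the calculated value and counts as a hit.

Next comes the question of how far the bonds have come at that point. A word on terms is needed: by bond order is meant the Wiberg bond order in the IAO basis, by charge the IAO charge, at B3LYP-D3(BJ)/def2-SVP. In these terms, the bond order of C1-C7 at the transition state, 0.33, and that of C6-C3, 0.33, are about the same. Counted as progress, the two forming bonds have made 34% of their change in bond order on average at the transition state. As for the place of the saddle point on the path, the blind forecast that the transition state would be central does not hold: the transition state is early.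

That leaves the energy, and here too a convention must be fixed: energies are given in electronic energy with zero-point energy at ωB97M-V/def2-TZVP//B3LYP-D3(BJ)/def2-SVP in the gas phase, unless something else is named, and a barrier is counted from the minimum at the reactant end of the path. For the whole step the calculation gives a -37.1 kcal/mol reaction energy in electronic energy with zero-point energy between the minima at the two ends of the path at ωB97M-V/def2-TZVP//B3LYP-D3(BJ)/def2-SVP in the gas phase. The climb to the saddle point is a barrier in electronic energy with zero-point energy above the minimum at the reactant end of the path at ωB97M-V/def2-TZVP//B3LYP-D3(BJ)/def2-SVP in the gas phase that comes to 28.9 kcal/mol. Regarding that climb, the blind forecast of 27.5 kcal/mol for the barrier in electronic energy with zero-point energy above the minimum at the reactant end of the path at ωB97M-V/def2-TZVP//B3LYP-D3(BJ)/def2-SVP in the gas phase lies 1.4 kcal/mol under the calculated value and counts as a hit.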